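How high is the barrier for this step? Start with the drawing, and look first at what sits on the metal.

`[CoH:1]<-1(<-[CH2:3]=[CH:4]1C[C@@]1([C@H](NCc2ccccc2)COC1=O)CC=C)(<-[C-]#[O+])(<-[C-]#[O+])<-[P:5](C)(C)C>>[Co:1](<-[C-]#[O+])(<-[P:5](C)(C)C)([CH2:3][CH2:4]C[C@@]1([C@H](NCc2ccccc2)COC1=O)CC=C)<-[C-]#[O+]`

Arrows in the drawing mark ligand atoms that lend electrons to the metal, and arrows from neighbouring carbons stand together for one side-on hold. The step is a hydride shift from cobalt to the inner carbon of a bound alkene. In the starting complex Co1 holds trimethylphosphine and two carbon monoxide ligands. C3 is the terminal carbon of the alkene, and C4 carries a methylene link to a lactone ring; that ring bears an allyl group and a benzylamino group. C4-H1 forms while Co1-H1 and Co1-C4 turn into an agostic contact. The drawing omits it, but at the end H1 and C4 are still held by Co1, an agostic contact. The alkene starts turned across the bond from Co1 to H1 and must line up on the way. At the start P5 stands opposite H1 on Co1, and at the end it stands beside H1. A neural network potential named OrbMol v2 supplied both geometries and energies; OrbMol v2 approximates ωB97M-V/def2-TZVPD, and a small network trained at that level on similar steps corrected geometries and energies alike. All three points were calculated with paired spins, as a singlet.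

The forecaster saw the drawing, the kind of step, the method and a note on the starting form, and no number. The forecaster read the metal as a crowded centre, with H1 opposite the phosphine and the side-on alkene sharing a belt with the two carbonyls. It reasoned that much of the climb would come from turning the alkene about its hold on the metal, bending H1 away from P5 and giving up part of the metal's back-donation to the alkene. It judged that the strongly donating phosphine made the metal electron-rich and H1 fairly hydridic, and that its place opposite H1 weakened the bond between Co1 and H1. Since hydrogen migration is usually easy at this metal, it expected a modest barrier. It reasoned that the bulky ring centre one carbon beyond C4 would add some crowding at the saddle point, while the hold on the unhindered C3 would limit the penalty. It pictured the saddle point as a triangle of Co1, H1 and C4, with the metal-hydrogen bond stretched only a little and the new carbon-hydrogen bond still long. It expected an unsaturated alkyl product with an agostic contact, and it judged that the new bond would outweigh the lost coordination only modestly, leaving the step mildly downhill.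

Now for the answer. Gas-phase electronic energy is meant, measured from the starting minimum. The step has an activation barrier of 8.1 kcal/mol. The barrier comes from a single starting conformer. The second minimum sits 1.6 kcal/mol above the first. The calculation also gives a return barrier of 6.5 kcal/mol. On the barrier the forecaster said 11.0 kcal/mol, which is 2.9 kcal/mol too high. For the end minus the start the forecast was -4.0 kcal/mol, 5.6 kcal/mol too low.

Turn next to the atoms around the metal. C4-H1 is 1.62 Å at the saddle and 1.17 Å in the second minimum. For C4-H1 at the transition state the guess, 1.62 Å, equals what was computed. At the transition state Co1-H1 comes to 1.49 Å; it is 1.46 Å in the first minimum and 1.74 Å in the second minimum. The forecast of 1.52 Å for Co1-H1 in the transition state was 0.03 Å too long. Co1-C4 is 2.13 Å in the transition state, against 2.08 Å in the first minimum and 2.23 Å in the second minimum. Co1-C3 is 2.07 Å at the transition state and 1.95 Å in the second minimum. C4-C3 moves from 1.40 Å in the first minimum to 1.41 Å in the transition structure and to 1.50 Å in the second minimum. The angle C3-Co1-H1 is 88° in the transition state, and the angle Co1-H1-C4 is 86° in the transition structure.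

The electronic energies include no zero-point energy, while a hydrogen moves in this step. This is one step of the cycle, from a complex taken as formed. Forms with the ligands rearranged were not computed. No other reactive group of the molecule was examined. The drawing fixed which carbon ends on cobalt, and the calculation did not choose it.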